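I start with what the forecaster could see. It had the two drawn structures, the list of bonds that change, and the question. It had no energy, no length, no bond order.

I read the same drawings. The reactant is `[H]/N=[C:5](\N=[C-:7]\C)[N+:3](N)(N)[CH3:6]`. N3 carries a formal positive charge, two amino groups and the methyl carbon C6. C7 carries a formal negative charge. Between them stand C5 and one nitrogen. The product is `[H]/N=[C:5](\N=[C:7](C)[CH3:6])[N:3](N)N`, with no formal charges. So C6-N3 breaks and C6-C7 forms. A methyl group moves from nitrogen to carbon within one molecule.

Now the forecaster's line of thought. The forecaster reasoned that this is a substitution at the methyl carbon, with the carbanion attacking and the nitrogen leaving. It reasoned that the cyclic arrangement of the reacting atoms could not line up the attacking and leaving atoms comfortably around C6, and that this should cost some energy. Against that cost, the forecaster argued that the carbanion would be a strong nucleophile and that N3 would leave readily. The forecaster thought that the cancelling of the two charges and the new carbon-carbon bond should release much energy. Weighing the two sides, it expected the geometric penalty to count for little in the barrier. The forecaster inferred that a step releasing so much energy should have its transition state toward the reactant side. It pictured the bond to nitrogen as only moderately stretched there, and it expected the new bond to carbon to be still long.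

I turn to the calculation, geometry before energy. The breaking bond begins with a C6-N3 distance of 1.50 Å at the reactant end of the path. The optimised saddle point has a C6-N3 distance of 1.92 Å at the transition state. The forecast of 1.98 Å for C6-N3 came out 0.06 Å too long, which counts as a hit. Next I ask about the forming bond, and there the same structure shows a C6-C7 distance of 2.53 Å. For this distance, the forecast of 2.25 Å for C6-C7 came out 0.28 Å too short. At the other end the finished bond has a C6-C7 distance of 1.51 Å at the product end of the path.

How far have the bonds come? One convention is needed: bond orders are Wiberg bond orders in the IAO basis and charges are IAO charges, at B3LYP-D3(BJ)/def2-SVP. By that measure, C6-C7 has made 34% of its change in bond order at the transition state, and C6-N3 has made 45% of its change in bond order. On average the two forming and breaking bonds stand at 40% of their change in bond order. On the position of the saddle point, the blind forecast that the transition state would be early holds: this is an early transition state.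

The energies remain. A second convention: unless something else is named, an energy here is an electronic energy at ωB97M-V/def2-TZVP on geometries from B3LYP-D3(BJ)/def2-SVP in the gas phase, and a barrier is counted from the minimum at the reactant end of the path. The whole step comes with a -72.0 kcal/mol reaction energy in electronic energy between the minima at the two ends of the path at ωB97M-V/def2-TZVP//B3LYP-D3(BJ)/def2-SVP in the gas phase. How high is the climb? The computed answer is a 39.9 kcal/mol barrier in electronic energy above the minimum at the reactant end of the path at ωB97M-V/def2-TZVP//B3LYP-D3(BJ)/def2-SVP in the gas phase. Set against that number, the blind forecast of 20.0 kcal/mol for the barrier in electronic energy above the minimum at the reactant end of the path at ωB97M-V/def2-TZVP//B3LYP-D3(BJ)/def2-SVP in the gas phase came out 19.9 kcal/mol too low.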